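`C[Si](C)(C)C[C:7]1=[CH:4][C:8](=O)[C@H:2]1C>>C[Si](C)(C)C/[C:7](=[CH:2]\C)[CH:4]=[C:8]=O`

`C[C@@H:2]1[C:8](=O)[CH:4]=[C:7]1c1cccnc1>>C/[CH:2]=[C:7](\c1cccnc1)[CH:4]=[C:8]=O`

The two reactions shown share their class: either one, taken from left to right as drawn, is an electrocyclic ring opening of a cyclobutenone to a vinylketene.

The (trimethylsilyl)methyl member and the 3-pyridyl member share one frame on the left-hand side: a four-membered ring of C2, C4, C7 and C8, with a carbonyl oxygen on C8 and a methyl group on C2. The ring holds a double bond between C4 and C7. On the right-hand side of each reaction stands an open chain, the vinylketene, and the ring is gone. The changes between the two sides are the same for both members. C8-C2 breaks, and C2 and C8 are then linked through C7 and C4 alone. C8-C4 rises to a double bond, and C8 carries two double bonds, one to C4 and one to oxygen. C7-C2 rises to a double bond. C4-C7 drops to a single bond. The one group changed is the substituent on C7. On each side it stands on C7 itself, an atom whose bonds change: a ring carbon on the left-hand side, a chain carbon between C2 and C4 on the right-hand side. The (trimethylsilyl)methyl group is joined to C7 through its methylene carbon, the 3-pyridyl group through a carbon of its six-membered ring.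

The reaction energies compared are electronic ones, for the gas phase; both reaction energies are defined alike: the difference between the reactant and the product, each at its lowest located minimum, with the left-hand side subtracted; lower means more negative or less positive, and a lower member is named only where the two differ by more than 1.0 kcal/mol; reactants and products keep the structures optimised at B3LYP-D3(BJ)/def2-SVP, at whichever level their energy is computed.

At B3LYP/def2-SVP, 1.1 kcal/mol is computed as the reaction energy of the (trimethylsilyl)methyl member, 1.3 kcal/mol as that of the 3-pyridyl member; the two differ by 0.2 kcal/mol: too close to call.

The (trimethylsilyl)methyl member has a reaction energy of -1.0 kcal/mol at B3LYP-D3(BJ)/def2-SVP, the 3-pyridyl member one of 0.2 kcal/mol, so that the (trimethylsilyl)methyl member lies 1.2 kcal/mol lower.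

Subtracting the (trimethylsilyl)methyl member's reaction energy from the 3-pyridyl member's gives the energy of a formal exchange: the 3-pyridyl member's reaction forwards, the (trimethylsilyl)methyl member's backwards.

The shifts from B3LYP/def2-SVP to B3LYP-D3(BJ)/def2-SVP are -2.1 kcal/mol (the (trimethylsilyl)methyl member) and -1.1 kcal/mol (the 3-pyridyl member); the difference between the two changes by 1.0 kcal/mol, from +0.2 kcal/mol to +1.2 kcal/mol.

The count for this class covers 350 pairs built from 307 reactions: a reaction energy shifts by 0.6 kcal/mol in the median, a difference by 0.4 kcal/mol (sizes only); eight in ten differences change by 0.8 kcal/mol at most; of 253 pairs with a lower member at B3LYP/def2-SVP, that member is still the lower at B3LYP-D3(BJ)/def2-SVP in 238, the other one in none, and the call is too close in 15; this pair is one of the pairs counted for the class.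

On a further pair from this class, take the difference as it stands at B3LYP/def2-SVP and use that value at B3LYP-D3(BJ)/def2-SVP: eight pairs out of ten stay within 0.8 kcal/mol; the ranking is kept in 238 of 253 ranked pairs; a difference changes by 0.4 kcal/mol in the median, a reaction energy on its own shifts by 0.6 kcal/mol: more, though not twice as much; agreement between the two settings is counted; the accuracy of either level is a separate matter.

This pair's own difference changes by 1.0 kcal/mol between the two settings, outside the rule's 0.8 kcal/mol; the call is too close at B3LYP/def2-SVP; at B3LYP-D3(BJ)/def2-SVP the lower reaction energy belongs to the (trimethylsilyl)methyl member.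

How often such an estimate holds was counted on some computed cases of the class; for further cases it may hold less often.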